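`O=[S@:6]1[O:1][CH2:8][CH:5]=[CH:7][C@H:2]1c1ccccc1Cl`

Two bonds have to be broken, C2-S6 and C8-O1, and the remaining changes are changes of bond type among atoms that stay joined. The step as drawn is `O=[S@:6]1[O:1][CH2:8][CH:5]=[CH:7][C@H:2]1c1ccccc1Cl>>O=[S:6]=[O:1].Clc1ccccc1/[CH:2]=[CH:7]/[CH:5]=[CH2:8]`. As drawn, from left to right, this step is a retro-hetero-Diels-Alder loss of sulfur dioxide from a sultine to a diene.

In the reactant, S6, O1, C8, C5, C7 and C2 make up a ring of six atoms. S6 carries a second oxygen outside the ring, C2 carries the ortho-chlorophenyl group, and C7-C5 is the carbon-carbon double bond of the ring. The drawn products are two molecules: sulfur dioxide, in which S6 keeps O1 and the second oxygen, and a chain of four carbons, C2, C7, C5 and C8, with the aryl ring still attached at C2. S6 thus leaves with both of its oxygens, and the four carbons stay bonded in a row. Reading across the drawing, C2-C7 rises to a double bond, C5-C8 rises to a double bond, C7-C5 drops to a single bond, and O1-S6 rises to a double bond.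

Any energy along the way needs a reference. Throughout, barriers are counted from the minimum at the reactant end of the path; unless something else is named they are given in electronic energy, in the gas phase, at B3LYP-D3(BJ)/def2-SVP. For the bonds, charges are IAO charges and bond orders are Wiberg bond orders in the IAO basis.

The pairs to watch are C2 with S6 and C8 with O1, the two contacts that must part. A point on the climb names both. 25% into the stretch of the path in which the bonds change, the electronic energy at B3LYP-D3(BJ)/def2-SVP in the gas phase stands at 7.0 kcal/mol above the minimum at the reactant end of the path; C2-S6 is 2.13 Å long (bond order 0.62), C8-O1 is 1.47 Å long (0.89).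

Where on this path does the transition state lie? The transition state lies at 53% of the stretch of the path in which the bonds change. The reacting atoms form a ring of six atoms in the transition state, endo in shape.

How high does it stand above the reactant minimum? The calculation arrives at a barrier of 18.2 kcal/mol in electronic energy above the minimum at the reactant end of the path at B3LYP-D3(BJ)/def2-SVP in the gas phase. Beside it stands a barrier of 23.7 kcal/mol in electronic energy above the minimum at the reactant end of the path at ωB97M-V/def2-TZVP//B3LYP-D3(BJ)/def2-SVP in the gas phase.

How much of the change in C2-S6 and C8-O1 has taken place at this saddle point? The two breaking bonds have made 56% of their change in bond order at the transition state, on average: by that measure (under 40% early, over 60% late) it is central; where it lies on the way, in per cent of the stretch, is another measure. The path has a single stage.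

Where do C2-S6 and C8-O1 stand on the descent from the transition state? 75% into the stretch of the path in which the bonds change, the electronic energy at B3LYP-D3(BJ)/def2-SVP in the gas phase stands at 13.4 kcal/mol above the minimum at the reactant end of the path; C2-S6 is 2.53 Å long (bond order 0.16), C8-O1 is 2.26 Å long (0.14). At 75% of that stretch the path is not yet at its end: the energy there lies 7.0 kcal/mol above the minimum at the product end of the path. The step as a whole has a reaction energy in electronic energy between the minima at the two ends of the path at B3LYP-D3(BJ)/def2-SVP in the gas phase that comes to 6.4 kcal/mol.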